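Student: Which bonds change when these two partners close into a ring?

Tutor: Take the step as drawn, `N#CC[C:3]#[N+:5][S-:4].C[CH:9]=[O:8]>>C[C@H:9]1[C:3](CC#N)=[N:5][S:4][O:8]1`, and name the bonds: C3-C9 forms and S4-O8 forms. No bond breaks outright. C9-O8 drops to a single bond, and C3-N5 is drawn triple on the left and double on the right. Now read the two sides slowly. In `N#CC[C:3]#[N+:5][S-:4]` a chain of three atoms runs from C3 through N5 to S4, with a plus charge drawn on N5 and a minus charge on S4. C3 also carries a methylene group, and that methylene group bears a cyano group. In `C[CH:9]=[O:8]` C9 carries a methyl group and a hydrogen, and it is double-bonded to O8. The two ends of the chain are the atoms that take up the new bonds: C3 binds C9, and S4 binds O8. The product `C[C@@H:9]1[O:8][S:4][N:5]=[C:3]1CC#N` has a five-membered ring. Going round that ring, one meets C9, C3, N5, S4 and O8, and O8 closes back on C9. The cyano group and the methyl group stand outside it.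

The step drawn here, read from left to right, is a 1,3-dipolar cycloaddition of a nitrile sulfide to a carbonyl group. This way round is computed here as a rival to the other one; whether partners of these two kinds take it in an experiment is not said here.

Now we walk along the path from the reactant end. A word on conventions: energies are given in electronic energy at B3LYP-D3(BJ)/def2-SVP in the gas phase, unless something else is named, and a barrier is counted from the complex of the two partners. Also, by bond order is meant the Wiberg bond order in the IAO basis, by charge the IAO charge. The atoms to watch are C3 and C9 on one side, S4 and O8 on the other. At 2% of the stretch of the path in which the bonds change the electronic energy at B3LYP-D3(BJ)/def2-SVP in the gas phase is 13.1 kcal/mol above the complex of the two partners, with C3-C9 at 2.58 Å (bond order 0.06), S4-O8 at 2.81 Å (0.04).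

Student: Where does the transition state lie?

Tutor: The transition state lies at 45% of the stretch of the path in which the bonds change. The two forming bonds have made 37% of their change in bond order at the transition state, on average: by that measure (under 40% early, over 60% late) it is early; where it lies on the way, in per cent of the stretch, is another measure. The path has a single stage.

Student: How high is it?

Tutor: The calculation finds a barrier in electronic energy above the complex of the two partners at B3LYP-D3(BJ)/def2-SVP in the gas phase that comes to 22.5 kcal/mol, and right beside it stands a barrier in electronic energy above the complex of the two partners at ωB97M-V/def2-TZVP//B3LYP-D3(BJ)/def2-SVP in the gas phase that comes to 25.0 kcal/mol.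

Student: What do C3-C9 and S4-O8 look like on the other side of the transition state?

Tutor: At 74% of the stretch of the path in which the bonds change the electronic energy at B3LYP-D3(BJ)/def2-SVP in the gas phase is 11.1 kcal/mol above the complex of the two partners, with C3-C9 at 1.62 Å (bond order 0.86), S4-O8 at 2.24 Å (0.61). At 74% of that stretch the path is not yet at its end: the energy there lies 21.4 kcal/mol above the minimum at the product end of the path. The calculation has a reaction energy in electronic energy between the minima at the two ends of the path at B3LYP-D3(BJ)/def2-SVP in the gas phase that comes to -10.3 kcal/mol. B3LYP-D3(BJ)/def2-SVP puts this step's reaction energy too high: on the same geometries ωB97M-V/def2-TZVP gives -23.5 kcal/mol.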